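We start at the reactant end of the path, with the molecule as drawn and every bond of its ring in place. Here is the whole reaction: `O=[C:6]1[CH2:7][C:5](c2ccccc2F)=[CH:2][CH2:8][O:4]1>>O=[C:6]=[O:4].Fc1ccccc1[C:5](=[CH2:7])[CH:2]=[CH2:8]`. As drawn, from left to right, this step is a retro-hetero-Diels-Alder loss of carbon dioxide from a 3,6-dihydro-2-pyranone to a diene.

Take the reactant apart with your eyes. What is in the ring? Six atoms: C6, C7, C5, C2, C8 and O4. C6 is the carbonyl carbon, with its second oxygen outside the ring, and it is joined to the ring oxygen O4 on one side and to the methylene carbon C7 on the other. C5 bears the aryl group, a benzene ring with fluorine next to the point of attachment, and it carries the ring's double bond to C2. C8 is the other methylene carbon, and it links C2 to O4.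

Now read the right-hand side. Carbon dioxide holds C6 and O4. What remains is a chain of four carbons, C7, C5, C2 and C8, with the aryl group still on C5. And the aryl group itself? It stays attached to C5 on both sides of the arrow.

So what has to happen? Two bonds of the ring must break, C7-C6 and C8-O4. C7-C5 rises to a double bond, C2-C8 rises to a double bond, and O4-C6 rises to a double bond, while C5-C2 drops to a single bond.

That leaves you with three open questions. Where on the path does the transition state lie? How high is the climb to it? And do C7-C6 and C8-O4 go together, or one after the other?

You need two conventions for what comes next. The level is B3LYP-D3(BJ)/def2-SVP in the gas phase and the energies are given in electronic energy, unless something else is named; a barrier is counted from the minimum at the reactant end of the path. The bond orders are of Wiberg's kind, in the IAO basis.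

Now walk the path, and keep your eyes on the two ring bonds that must break, C7-C6 and C8-O4. 4% into the stretch of the path in which the bonds change, the electronic energy at B3LYP-D3(BJ)/def2-SVP in the gas phase stands at 12.9 kcal/mol above the minimum at the reactant end of the path; C7-C6 is 1.52 Å long (bond order 0.94), C8-O4 is 1.63 Å long (0.83).

Where does the climb reach its top? The transition state comes at 51% of the stretch of the path in which the bonds change, and judged by how far the bond changes have come, the transition state is central.

How high is that top? The transition state carries a 36.2 kcal/mol barrier in electronic energy above the minimum at the reactant end of the path at B3LYP-D3(BJ)/def2-SVP in the gas phase. Beside it the calculation sets a 41.8 kcal/mol barrier in electronic energy above the minimum at the reactant end of the path at ωB97M-V/def2-TZVP//B3LYP-D3(BJ)/def2-SVP in the gas phase.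

What about the two breaking bonds, then? Along the path C8-O4 changes before C7-C6. Can you put a place on each of them? C8-O4 reaches half of its change at 37% of the stretch of the path in which the bonds change, and C7-C6 reaches half of its change at 64% of that stretch. And is there any stop along the way? The path runs in one stage.

Now turn to the far side of the transition state and read the same two bonds again. 98% into the stretch of the path in which the bonds change, the electronic energy at B3LYP-D3(BJ)/def2-SVP in the gas phase stands at 16.0 kcal/mol above the minimum at the reactant end of the path; C7-C6 is 2.33 Å long (bond order 0.10), C8-O4 is 2.57 Å long (0.02). At 98% of that stretch the path is not yet at its end: the energy there lies 14.5 kcal/mol above the minimum at the product end of the path. The balance of the step is a 1.5 kcal/mol reaction energy in electronic energy between the minima at the two ends of the path at B3LYP-D3(BJ)/def2-SVP in the gas phase.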